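Notes to self on the fragmentation of `O=[C:9]1N[CH2:2][C:5](=O)[N:7]1O`. Start with what sits where. The reactant is a five-membered ring. C2 is the methylene carbon, bonded on one side to the ring nitrogen that carries a hydrogen and on the other side to the carbonyl carbon C5. C5 is bonded on to N7, and N7 carries a hydroxy group. N7 is then bonded to C9, the second carbonyl carbon, and C9 goes back to the ring nitrogen next to C2. So both neighbours of N7 in the ring are carbonyl carbons.

The whole step is `O=[C:9]1N[CH2:2][C:5](=O)[N:7]1O>>O=[C:9]1N[CH2:2]1.O=[C:5]=[N:7]O`. Reading the drawing: C2-C5 breaks, N7-C9 breaks, and C2-C9 forms. That leaves C2, C9 and the ring nitrogen as the three-membered ring of `O=[C:9]1[CH2:2]N1`, while C5 and N7 leave as `O=[C:5]=[N:7]O`, in which N7-C5 rises to a double bond. The reacting atoms C2, C5, N7 and C9 make up a ring of four atoms at the transition state.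

What would one say from the drawing alone? The forecaster reasoned that the methylene shift is the driving motion, and it reasoned that N7-C9 would give way only once C9 has its new carbon neighbour. It therefore expected C2-C5 to change before N7-C9. The forecaster pictured a bond-shifting stage and then a separate expulsion stage, so the path should run in two stages over one saddle. The forecaster judged the small-ring product costly to build and expected the step to be strongly uphill, so the transition state should come late. For the height, the forecaster argued that both breaking bonds are strong, and it thought the departing fragment would offset only part of the cost.

Now along the path. Conventions once: what follows is electronic energy at B3LYP-D3(BJ)/def2-SVP in the gas phase wherever nothing else is named, with each barrier counted from the minimum at the reactant end of the path; and by bond order is meant the Wiberg bond order in the IAO basis.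

The place to look is the middle of the stretch, where C2 stands between its old partner C5 and its new partner C9, with an eye on what N7-C9 is doing meanwhile: 51% into the stretch of the path in which the bonds change, the electronic energy at B3LYP-D3(BJ)/def2-SVP in the gas phase stands at 104.7 kcal/mol above the minimum at the reactant end of the path; C2-C9 is 1.78 Å long (bond order 0.41), C2-C5 is 2.43 Å long (0.29), N7-C9 is 1.49 Å long (0.80).

Where is the top? The transition state lies at 61% of the stretch of the path in which the bonds change. For the climb itself the calculation gives a barrier in electronic energy above the minimum at the reactant end of the path at B3LYP-D3(BJ)/def2-SVP in the gas phase that comes to 109.3 kcal/mol. A single point on the same geometry yields a barrier in electronic energy above the minimum at the reactant end of the path at ωB97M-V/def2-TZVP//B3LYP-D3(BJ)/def2-SVP in the gas phase that comes to 108.3 kcal/mol. On the height: the blind forecast of 65.0 kcal/mol for the barrier in electronic energy above the minimum at the reactant end of the path at B3LYP-D3(BJ)/def2-SVP in the gas phase lies 44.3 kcal/mol under the calculated value.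

As to where the saddle sits, the blind forecast that the transition state would be late holds: judged by how far the bond changes have come, the transition state is late.

Next, the sequence of the two breaking bonds. C2-C5 reaches half of its change at 40% of the stretch of the path in which the bonds change, and N7-C9 reaches half of its change at 76% of that stretch. The blind forecast that C2-C5 would change before N7-C9 along the path holds: along the path C2-C5 changes before N7-C9. For the new bond and the amide bond at C9, along the path C2-C9 changes before N7-C9.

Does that spread split the path into separate parts? Regarding the shape of the path, the blind forecast that the path would run in two stages does not hold: along the path the bonds change in one stage.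

Beyond the top, the thing to check is the product end: the three-membered ring around C2 and C9, and the distance between C9 and the leaving N7. There, 97% into the stretch of the path in which the bonds change, the electronic energy at B3LYP-D3(BJ)/def2-SVP in the gas phase stands at 88.2 kcal/mol above the minimum at the reactant end of the path; C2-C9 is 1.47 Å long (bond order 0.94), C2-C5 is 2.92 Å long (0.00), N7-C9 is 2.05 Å long (0.18).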